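Which bonds change when these two molecules react, `CC[C:7](C(=O)OC)=[N+:1]=[N-:9].CS[C:8]#[CH:3]>>CC[C@@:7]1(C(=O)OC)[N:1]=[N:9][CH:3]=[C:8]1SC`, and what does the calculation give for the barrier of this step?

As drawn, from left to right, this step is a 1,3-dipolar cycloaddition of a diazo compound to an alkyne.

The bonds to be made are C7-C8 and N9-C3: two bonds form and none breaks. C7-N1 drops to a single bond, and the triple bond C8-C3 becomes a double bond.

Now the two molecules. The diazo compound carries its two nitrogens on C7: N1, with a formal positive charge, stands between C7 and N9, and N9 bears the formal negative charge. C7 also bears an ethyl group and a methyl ester group. The alkyne has a methylthio group on C8 and a hydrogen on C3.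

In the product, both formal charges are gone, and C7, N1, N9, C3 and C8 make up a five-membered ring. C7 now holds four different substituents, namely the ethyl group, the ester group, N1 and C8, and it is drawn with one definite configuration.

Every structure stays as optimised in the gas phase; a solvent model changes the energy alone; the level is B3LYP-D3(BJ)/def2-SVP throughout, and the kind of energy is electronic; a barrier is counted from the separated molecules. The barrier of this step is 12.9 kcal/mol in a conductor-like polarizable continuum model of acetonitrile, 12.0 kcal/mol in the SMD (solvation model based on density) continuum model of acetonitrile, a shift of -0.9 kcal/mol with the change of model. Taking the 520 counted steps of the class together, the shift of the barrier has -0.8 kcal/mol as its median and -1.3 kcal/mol to -0.2 kcal/mol as the span of eight in ten; this step belongs to those counted and lies within that span. Turning to a further step of this class, its barrier in the conductor-like model of acetonitrile less 0.8 kcal/mol stands for the one in the SMD model of acetonitrile, plus or minus 0.6 kcal/mol, the farthest that the span runs from its median; the margin takes up the spread of the shift: how near a continuum model comes to a real solvent is another matter; more than half of the median shift is margin here (0.6 kcal/mol of 0.8 kcal/mol): the direction carries to a further step, the size much less so. This step's barrier by the rule is 12.9 kcal/mol less 0.8 kcal/mol, which is 12.1 kcal/mol; computed in the SMD model of acetonitrile, the barrier is 12.0 kcal/mol, a distance of 0.1 kcal/mol, inside the margin; with nothing taken off the gap would be 0.9 kcal/mol.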